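Let us put the step on the board: `CC[C:9]#[N+:3][CH2-:8].COC(=O)C[C:5]#[C:4]C>>CC[C:9]1=[N:3][CH2:8][C:4](C)=[C:5]1CC(=O)OC`. C9 carries an ethyl group and is triple-bonded to N3, which bears a formal positive charge. C8 is a methylene end with a formal negative charge. Across from them, C4 carries a methyl group and C5 carries a methylene linked to the ester group. Two bonds form, C9-C5 and C8-C4. The drawn product holds a five-membered ring. As drawn, from left to right, this step is a 1,3-dipolar cycloaddition of a nitrile ylide to an alkyne.

Now, what do we mean when we say "the barrier" of this step? Which kind of energy do we quote, and from which starting point do we count?

Before we write down any energy: energies are given in electronic energy at ωB97M-V/def2-TZVP//B3LYP-D3(BJ)/def2-SVP in the gas phase and a barrier is counted from the separated molecules, unless something else is named. We begin with the bare electronic energy, where the calculation gives a barrier that comes to 8.6 kcal/mol above the separated molecules, in electronic energy at ωB97M-V/def2-TZVP//B3LYP-D3(BJ)/def2-SVP in the gas phase. Beside it we write a barrier that comes to 10.0 kcal/mol above the separated molecules, in electronic energy with zero-point energy at ωB97M-V/def2-TZVP//B3LYP-D3(BJ)/def2-SVP in the gas phase.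

The enthalpy of activation is the difference in enthalpy between the transition state and the starting point of the count. For this saddle point we note a barrier that comes to 9.5 kcal/mol above the separated molecules, in enthalpy at ωB97M-V/def2-TZVP//B3LYP-D3(BJ)/def2-SVP in the gas phase. The next line on the board carries a barrier that comes to 23.2 kcal/mol above the separated molecules, in free energy (harmonic, 1 atm) at ωB97M-V/def2-TZVP//B3LYP-D3(BJ)/def2-SVP in the gas phase. Treating the low modes differently, we arrive at a barrier that comes to 23.6 kcal/mol above the separated molecules, in free energy (low modes after Grimme, 1 atm) at ωB97M-V/def2-TZVP//B3LYP-D3(BJ)/def2-SVP in the gas phase. The standard state is the remaining change, and here we have a barrier that comes to 21.7 kcal/mol above the separated molecules, in free energy (low modes after Grimme, 1 M) at ωB97M-V/def2-TZVP//B3LYP-D3(BJ)/def2-SVP in the gas phase.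

Let us turn to the zero. The two partners also form a complex, the minimum at the reactant end of the path. Starting from it, we find a barrier that comes to 14.5 kcal/mol above the complex of the two partners, in electronic energy at ωB97M-V/def2-TZVP//B3LYP-D3(BJ)/def2-SVP in the gas phase.

How far apart do the two zeros lie in the geometry calculation? Counted from the complex of the two partners the barrier in electronic energy at B3LYP-D3(BJ)/def2-SVP in the gas phase is 8.7 kcal/mol higher than counted from the separated molecules. One caution: in a basis of this size each partner borrows the other's basis functions once the two are close, which lowers the complex and the transition state by a few kcal/mol against the separated molecules (basis-set superposition).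

Where does the step lead?

The path has a reaction energy that comes to -85.5 kcal/mol between the minima at the two ends of the path, in electronic energy at B3LYP-D3(BJ)/def2-SVP in the gas phase.

The step shows a reaction energy that comes to -91.5 kcal/mol between the minima at the two ends of the path, in electronic energy at ωB97M-V/def2-TZVP//B3LYP-D3(BJ)/def2-SVP in the gas phase.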